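Look at which groups sit on the reacting atoms in `CO/[CH:3]=[CH:7]/[CH:9]=[CH:1]/C.FC(F)C[CH:4]=[O:2]>>CO[C@@H:3]1[CH:7]=[CH:9][C@H:1](C)[O:2][C@H:4]1CC(F)F`. C3 carries a methoxy group and ends the diene chain; C1, at the other end of that chain, carries a methyl group. C4 is the aldehyde carbon, doubly bonded to O2, and its neighbour is a methylene that leads on to a carbon with two fluorines. What must change? Two bonds form, C3-C4 and C1-O2, and a ring of six atoms closes with an oxygen in it. C7-C9 rises to a double bond, while C3-C7, C1-C9 and C4-O2 drop to single bonds.

The step drawn here, read from left to right, is a hetero-Diels-Alder reaction of a diene with a heterodienophile.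

So how high is the barrier, and does that question have one answer? What happens to the number when you change the kind of energy, and what happens when you change the level on the same geometries?

Keep in mind the setting, unless another is named: electronic energy, ωB97M-V/def2-TZVP//B3LYP-D3(BJ)/def2-SVP, the gas phase, with a barrier measured from the separated molecules. On that footing the saddle point shows a 24.2 kcal/mol barrier above the separated molecules, in electronic energy at ωB97M-V/def2-TZVP//B3LYP-D3(BJ)/def2-SVP in the gas phase.

Now walk through the kinds of energy. Zero-point energy is the vibrational energy that a molecule keeps even in its lowest state. Bring it in and you reach a 26.4 kcal/mol barrier above the separated molecules, in electronic energy with zero-point energy at ωB97M-V/def2-TZVP//B3LYP-D3(BJ)/def2-SVP in the gas phase. What comes next? The calculation gives a 25.3 kcal/mol barrier above the separated molecules, in enthalpy at ωB97M-V/def2-TZVP//B3LYP-D3(BJ)/def2-SVP in the gas phase. And the free energy? There you read a 40.6 kcal/mol barrier above the separated molecules, in free energy (harmonic, 1 atm) at ωB97M-V/def2-TZVP//B3LYP-D3(BJ)/def2-SVP in the gas phase. What do the low modes do? You get a 41.0 kcal/mol barrier above the separated molecules, in free energy (low modes after Grimme, 1 atm) at ωB97M-V/def2-TZVP//B3LYP-D3(BJ)/def2-SVP in the gas phase. What of the standard state? Here you find a 38.7 kcal/mol barrier above the separated molecules, in free energy (harmonic, 1 M) at ωB97M-V/def2-TZVP//B3LYP-D3(BJ)/def2-SVP in the gas phase, and beside it a 39.1 kcal/mol barrier above the separated molecules, in free energy (low modes after Grimme, 1 M) at ωB97M-V/def2-TZVP//B3LYP-D3(BJ)/def2-SVP in the gas phase.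

Now keep the geometries and change the level. Set side by side, on the geometries optimised at B3LYP-D3(BJ)/def2-SVP, the saddle point's and those of the minima on both sides, the barrier in electronic energy above the separated molecules in the gas phase comes to 17.3 kcal/mol at B3LYP-D3(BJ)/def2-SVP, 22.3 kcal/mol at M06-2X/6-311+G(d,p), 24.6 kcal/mol at M06-2X/def2-TZVP, 15.8 kcal/mol at PBE0-D3(BJ)/def2-SVP and 24.2 kcal/mol at ωB97M-V/def2-TZVP. Take the shifts one at a time: going from B3LYP-D3(BJ)/def2-SVP to M06-2X/6-311+G(d,p)//B3LYP-D3(BJ)/def2-SVP, in electronic energy in the gas phase, raises the barrier, counted from the separated molecules, by 5.0 kcal/mol. Next, going from B3LYP-D3(BJ)/def2-SVP to M06-2X/def2-TZVP//B3LYP-D3(BJ)/def2-SVP, in electronic energy in the gas phase, raises the barrier, counted from the separated molecules, by 7.3 kcal/mol. Finally, going from B3LYP-D3(BJ)/def2-SVP to PBE0-D3(BJ)/def2-SVP//B3LYP-D3(BJ)/def2-SVP, in electronic energy in the gas phase, lowers the barrier, counted from the separated molecules, by 1.5 kcal/mol.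

Where does the step lead? The path shows a reaction energy that comes to -16.0 kcal/mol between the minima at the two ends of the path, in electronic energy at B3LYP-D3(BJ)/def2-SVP in the gas phase. The calculation also gives a reaction energy that comes to -20.7 kcal/mol between the minima at the two ends of the path, in electronic energy at ωB97M-V/def2-TZVP//B3LYP-D3(BJ)/def2-SVP in the gas phase. This step's numbers are for its exo transition state.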